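On the board we have `CC(=O)[N-:4]/[N+:6](C)=[N:2]/C.CC[C:5]#[C:9]C>>CC[C:5]1=[C:9](C)[N:4](C(C)=O)[N:6](C)[N:2]1C`, and the bonds to make are N2-C5 and N4-C9. Let us read the left side slowly. In the molecule with three nitrogens in a row, N6 stands in the middle and carries a methyl group. N2 carries a second methyl group, and N4 carries the acetyl group. N6 has the formal plus charge, and N4 has the formal minus charge. In the other molecule, C5 carries the ethyl group and C9 carries the methyl group. Nothing is drawn as breaking outright. N2-N6 drops to a single bond, and C5-C9 goes from a triple bond to a double bond. N2 and N4 each take one carbon of the triple bond, so a five-membered ring closes through N2, N6, N4, C9 and C5.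

The step drawn here, read from left to right, is a 1,3-dipolar cycloaddition of an azimine to an alkyne.

How high is the saddle point between these two sides? What do we mean by that height, and from which zero do we count it? We stay with this one saddle point throughout and write down each of its numbers in turn.

Barriers are counted from the separated molecules; unless something else is named they are given in electronic energy, in the gas phase, at ωB97M-V/def2-TZVP//B3LYP-D3(BJ)/def2-SVP. The calculation gives a 12.7 kcal/mol barrier in electronic energy above the separated molecules at ωB97M-V/def2-TZVP//B3LYP-D3(BJ)/def2-SVP in the gas phase. Next on the board stands a 14.0 kcal/mol barrier in electronic energy with zero-point energy above the separated molecules at ωB97M-V/def2-TZVP//B3LYP-D3(BJ)/def2-SVP in the gas phase. Enthalpy brings a 13.3 kcal/mol barrier in enthalpy above the separated molecules at ωB97M-V/def2-TZVP//B3LYP-D3(BJ)/def2-SVP in the gas phase. Free energy brings a 28.7 kcal/mol barrier in free energy (harmonic, 1 atm) above the separated molecules at ωB97M-V/def2-TZVP//B3LYP-D3(BJ)/def2-SVP in the gas phase.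

Now the soft vibrations need a word. The treatment of low modes after Grimme gives each vibration an entropy between that of a harmonic oscillator and that of a free rotor, nearer the rotor the softer the vibration, while zero-point energy and enthalpy stay harmonic. With that treatment we write a 28.4 kcal/mol barrier in free energy (low modes after Grimme, 1 atm) above the separated molecules at ωB97M-V/def2-TZVP//B3LYP-D3(BJ)/def2-SVP in the gas phase.

The standard state is the next thing to change. Going back to the harmonic treatment, we have a 26.8 kcal/mol barrier in free energy (harmonic, 1 M) above the separated molecules at ωB97M-V/def2-TZVP//B3LYP-D3(BJ)/def2-SVP in the gas phase. With low modes after Grimme at that standard state, the board carries a 26.5 kcal/mol barrier in free energy (low modes after Grimme, 1 M) above the separated molecules at ωB97M-V/def2-TZVP//B3LYP-D3(BJ)/def2-SVP in the gas phase.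

Now we take the complex of the two partners as our zero. The saddle point now has an 18.5 kcal/mol barrier in electronic energy above the complex of the two partners at ωB97M-V/def2-TZVP//B3LYP-D3(BJ)/def2-SVP in the gas phase. With low modes after Grimme and the same molar standard state, it has a 20.3 kcal/mol barrier in free energy (low modes after Grimme, 1 M) above the complex of the two partners at ωB97M-V/def2-TZVP//B3LYP-D3(BJ)/def2-SVP in the gas phase.

How far apart do the two zeros lie? Counted from the complex of the two partners the barrier in electronic energy at B3LYP-D3(BJ)/def2-SVP in the gas phase is 8.7 kcal/mol higher than counted from the separated molecules. One caution: in a basis of this size each partner borrows the other's basis functions once the two are close, which lowers the complex and the transition state by a few kcal/mol against the separated molecules (basis-set superposition).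

Now to where the step leads. The step has a -49.7 kcal/mol reaction energy in electronic energy between the minima at the two ends of the path at ωB97M-V/def2-TZVP//B3LYP-D3(BJ)/def2-SVP in the gas phase. We also have a -48.1 kcal/mol reaction energy in electronic energy between the minima at the two ends of the path at B3LYP-D3(BJ)/def2-SVP in the gas phase. The calculation adds a -59.6 kcal/mol reaction energy in electronic energy between the separate, relaxed molecules of the two sides at ωB97M-V/def2-TZVP//B3LYP-D3(BJ)/def2-SVP in the gas phase.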